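`C/[N+:7]([CH2-:9])=[CH:3]/c1ccc(F)cc1.FC(F)(F)[CH:5]=[CH2:2]>>C[N:7]1[CH2:9][CH2:2][C@@H:5](C(F)(F)F)[C@H:3]1c1ccc(F)cc1`

`C/[N+:7]([CH2-:9])=[CH:3]/[C:4](C)=O.FC(F)(F)[CH:5]=[CH2:2]>>C[N:7]1[CH2:9][CH2:2][C@@H:5](C(F)(F)F)[C@H:3]1[C:4](C)=O`

The two reactions shown share their class: either one, taken from left to right as drawn, is a 1,3-dipolar cycloaddition of an azomethine ylide to an alkene.

The same alkene stands on the left-hand side of both reactions: a carbon-carbon double bond C5-C2, with C2 as a methylene end and C5 carrying the trifluoromethyl group. Its partner on that side is in each case an azomethine ylide built on N7, which bears a methyl group, a double bond to C3 and a single bond to the methylene end C9. N7 carries the formal plus charge and C9 the formal minus charge. The right-hand side of each reaction is one molecule, with a ring of five atoms running N7, C9, C2, C5, C3 and back to N7, and both formal charges are gone. Two bonds are new there: C3-C5 forms between the carbon of the ylide's double bond and the carbon bearing the trifluoromethyl group, and C9-C2 forms between the two methylene ends. C5-C2 drops to a single bond, and C3-N7 drops to a single bond as drawn. No pair of atoms bonded on the left is left unbonded on the right. The one group that is changed is the substituent on C3. In the 4-fluorophenyl member, C3 carries a benzene ring with fluorine opposite the point of attachment. In the acetyl member, C3 carries the carbonyl carbon C4, which holds a methyl group and an oxygen. On both sides of each reaction that group sits directly on C3, one of the atoms whose bonds change.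

Which member has the lower, that is the more negative, reaction energy is said only for differences above 1.0 kcal/mol; neither the level nor the medium changes: each number is a reaction energy at B3LYP-D3(BJ)/def2-SVP in the gas phase; neither kind of energy has structures of its own: structures and harmonic frequencies are those of B3LYP-D3(BJ)/def2-SVP; a reaction energy is, for both members, the difference between the separate, relaxed molecules of the two sides, left-hand side subtracted from right-hand side; the conditions behind a free energy are an ideal gas at 1 atm for each molecule, and 298.15 K; two molecules end as one in both reactions: translation and rotation are given up for vibration, a loss of entropy that the free energy counts and the electronic energy does not.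

Taken in electronic energy, the reaction energy is -67.8 kcal/mol in the 4-fluorophenyl member's case and -54.0 kcal/mol in the acetyl member's; the 4-fluorophenyl member's reaction energy is the lower of the two, by 13.8 kcal/mol.

The 4-fluorophenyl member has a reaction energy of -48.6 kcal/mol in free energy, the acetyl member one of -35.0 kcal/mol; the 4-fluorophenyl member's reaction energy is the lower of the two, by 13.6 kcal/mol.

The acetyl member's reaction energy less the 4-fluorophenyl member's equals the energy of an exchange on paper, in which the acetyl member's reaction runs forwards and the 4-fluorophenyl member's backwards.

The step from electronic energy to free energy changes the reaction energy of the 4-fluorophenyl member by +19.2 kcal/mol and that of the acetyl member by +19.0 kcal/mol; with its sign, the difference is +13.8 kcal/mol before and +13.6 kcal/mol after the change, 0.2 kcal/mol apart.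

Within the class (381 counted pairs from 354 reactions), 0.5 kcal/mol is the median size of a difference's change, 18.6 kcal/mol that of a reaction energy's shift; in eight pairs out of ten the change is 1.0 kcal/mol or less; of 298 pairs with a lower member in electronic energy, that member is still the lower in free energy in 278, the other one in none, and the call is too close in 20; this pair is part of that count.

If a further pair from the class is to be judged, the difference in electronic energy serves as the estimate in free energy, to within 1.0 kcal/mol eight times out of ten; of the 298 ranked pairs the ranking survives in 278; one reaction energy alone shifts by 18.6 kcal/mol in the median, at least double the 0.5 kcal/mol of a difference; the accuracy of the harmonic treatment is not what these counts test.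

This pair: a change of 0.2 kcal/mol in the difference, within the 1.0 kcal/mol that covers eight pairs in ten; and the 4-fluorophenyl member keeps the lower reaction energy from electronic energy to free energy.

How often such an estimate holds was counted on some computed cases of the class; for further cases it may hold less often.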